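Selenium sits directly on the ring in `C[Se@@:7](=[O:1])[C@H:6]1CCC[CH2:5]1>>C[Se:7][OH:1].C1C[CH:6]=[CH:5]C1`: Se7 bears a methyl group and the doubly bound O1, and its third bond runs to C6 of a cyclopentane ring. Next to C6 stands C5, a methylene carbon, with H5 as one of its two hydrogens; C6 itself has one hydrogen.

The step drawn here, read from left to right, is a selenoxide syn elimination.

What stands on each side? The left holds one molecule, `C[Se@@](=O)C1CCCC1`, and the right holds two. One product, `C[Se:7][OH:1]`, contains Se7, O1 and H5, with H5 on oxygen. The other, cyclopentene `[CH:5]1=[CH:6]CCC1`, contains C5 and C6 as its alkene carbons.

Which bonds are gone? C6-Se7 breaks and H5-C5 breaks, in the same step.

Which are new? H5-O1 forms, and C5-C6 rises to a double bond. The selenium-oxygen bond, drawn double on the left, is drawn single on the right. C5 and C6 each carry one hydrogen on the right.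

For both reaction energies the reactant side's energy is taken off the product side's: a difference between the separate, relaxed molecules of the two sides; throughout this class one molecule becomes two; everything here is at B3LYP-D3(BJ)/def2-SVP in the gas phase, the geometries and harmonic frequencies too; free energies are for ideal gases at 298.15 K, each species at 1 atm. The electronic reaction energy of this step, 3.1 kcal/mol, becomes -12.0 kcal/mol in free energy: the correction amounts to -15.1 kcal/mol. By itself the entropy term is -13.1 kcal/mol: each of the two products has translation and rotation of its own, where the one reactant had a single share; zero-point energy and thermal enthalpy make up the other -2.0 kcal/mol of the correction. Leaving the class aside and counting all 8,144 computed steps in which one molecule becomes two, none larger than 24 non-hydrogen atoms, around a median of -15.1 kcal/mol, four in five of the corrections lie from -17.1 kcal/mol to -13.3 kcal/mol; for a step whose class is not counted, that gives: electronic reaction energy less 15.1 kcal/mol, margin 2.0 kcal/mol. That margin comes from the steps counted, most of which lose a small molecule, and does not hold for every class: many steps that split a molecule take off about 18 kcal/mol. Counting this class alone, 106 steps give a median correction of -15.1 kcal/mol, four in five between -16.4 kcal/mol and -14.1 kcal/mol; this step's own correction lies inside that range. For a further step of the class: take 15.1 kcal/mol off its electronic reaction energy to obtain the one in free energy; margin 1.3 kcal/mol, as far as that range reaches from the median; neither margin says how accurate a reaction energy is at this level: each measures the spread of the correction. For this step the coarser estimate, -12.0 kcal/mol, meets the computed value to the tenth. The class's rule on this step: 3.1 kcal/mol less 15.1 kcal/mol gives -12.0 kcal/mol, which is the computed value to the tenth; here the two rules come equally near.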